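`O=c1o[cH:4][c:8](Cl)[cH:5][cH:2]1.[CH:1]#[CH:9]>>O=C1O[C@H:4]2[C:8](Cl)=[CH:5][C@@H:2]1[CH:1]=[CH:9]2`

`O=c1o[cH:4][c:8](Cl)[cH:5][cH:2]1.CS[C:9]#[CH:1]>>CS[C:9]1=[CH:1][C@@H:2]2C(=O)O[C@H:4]1[C:8](Cl)=[CH:5]2`

Each of the two reactions drawn here, read from left to right, is a Diels-Alder reaction of a 2-pyrone with an alkyne.

One change separates the two structures: C9 of the alkyne carries a hydrogen in the hydrogen member and a methylthio group, bonded through sulfur, in the methylthio member. That group sits directly on a reacting atom, C9, which picks up a new bond to C4. Everything else is shared. C1 keeps its hydrogen in both alkynes. The pyrone is the same molecule in both members, a six-membered ring with one ring oxygen, a carbonyl carbon beside that oxygen and a chlorine on the ring. Reading round it: the ring oxygen is bonded to C4, C4 to C8, which bears the chlorine, C8 to C5, C5 to C2, and C2 back to the carbonyl carbon. Two bonds form, C2-C1 and C4-C9, and nothing breaks. In the ring, C2-C5 drops to a single bond, C8-C4 drops to a single bond, and C5-C8 rises to a double bond. C1-C9 is drawn triple in the alkyne and double in the product. Each product is a bridged bicyclic lactone with bridgeheads C2 and C4, joined by three two-atom bridges: the ester unit, C5-C8 with its chlorine, and C1-C9, which holds the methylthio group on C9 in the methylthio member.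

No structure is optimised anew for either level: the geometries are those of B3LYP-D3(BJ)/def2-SVP; for either member a barrier is the height above the separated molecules; electronic energy and the gas phase apply to every barrier here; at 1.0 kcal/mol or less a gap counts as too close to call.

At M06-2X/def2-TZVP one finds a barrier of 21.0 kcal/mol for the hydrogen member and of 19.5 kcal/mol for the methylthio member: the two lie 1.5 kcal/mol apart, and the methylthio member has the lower barrier.

For the hydrogen member the barrier at ωB97M-V/def2-TZVP is 21.2 kcal/mol, for the methylthio member it is 19.2 kcal/mol, a gap of 2.0 kcal/mol with the methylthio member as the lower.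

Going from M06-2X/def2-TZVP to ωB97M-V/def2-TZVP, the barrier of the hydrogen member moves by +0.2 kcal/mol, that of the methylthio member by -0.3 kcal/mol; the gap between the two, counted as the methylthio member's barrier less the hydrogen member's, changes from -1.5 kcal/mol to -2.0 kcal/mol, by 0.5 kcal/mol.

Taking the counted pairs of the class together, 533 pairs of 315 reactions, 0.5 kcal/mol is the median size of a barrier's move and 0.3 kcal/mol that of a gap's; eight of ten gaps move by 0.6 kcal/mol or less; where the gap is called at M06-2X/def2-TZVP, in 319 pairs, the order holds at ωB97M-V/def2-TZVP in 273, turns in none and is too close to call in 46; the count takes in this pair too.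

Where a further pair of the class comes in, what the gap is at M06-2X/def2-TZVP serves as the estimate at ωB97M-V/def2-TZVP, and eight of ten stay within 0.6 kcal/mol of that; a barrier by itself moves by 0.5 kcal/mol in the median, more than a gap (0.3 kcal/mol) but less than twice as far; the 0.6 kcal/mol comes from the spread of the gaps' moves and says nothing of the error of either level.

This pair's gap moves by 0.5 kcal/mol, within the allowance of 0.6 kcal/mol; the order of the two holds, with the methylthio member the lower at M06-2X/def2-TZVP as at ωB97M-V/def2-TZVP.

How often such an estimate holds was counted on some computed cases of the class; for further cases it may hold less often.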